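In `COC/[CH:5]=[S+:8]/[O-:1].COC(=O)[C:2]#[C:7]C(F)(F)F>>COC[C@@H:5]1[S:8][O:1][C:2](C(=O)OC)=[C:7]1C(F)(F)F`, C5 carries a hydrogen and a methoxymethyl group and is doubly bonded to S8. S8 bears the formal positive charge and is bonded to O1, which bears the formal negative charge. In the alkyne, C2 carries the methyl ester group and C7 the trifluoromethyl group. The step drawn here, read from left to right, is a 1,3-dipolar cycloaddition of a sulfine (a thiocarbonyl oxide) to an alkyne. Two new bonds are drawn: C5-C7 forms and O1-C2 forms. C5-S8 drops to a single bond, and C7-C2 drops to a double bond. The product is a five-membered ring of C5, S8, O1, C2 and C7, in which C2 keeps the ester group, C7 keeps the trifluoromethyl group and C5 keeps the methoxymethyl group. The saddle point and the minima on both sides were optimised at B3LYP-D3(BJ)/def2-SVP, and at the saddle point the reacting atoms form a ring of five atoms. M06-2X/6-311+G(d,p) and ωB97X-D/6-311+G(d,p) enter as single points on those geometries. How high is the barrier at the level of the geometries, and what is the energy of the whole step? What do the two single-point levels give for each, and how far do their barriers stand from the barrier at the level of the geometries? Energies are given in electronic energy at B3LYP-D3(BJ)/def2-SVP in the gas phase, unless something else is named, and a barrier is counted from the separated molecules. The calculation gives a barrier in electronic energy above the separated molecules at B3LYP-D3(BJ)/def2-SVP in the gas phase that comes to 2.1 kcal/mol. The whole step carries a reaction energy in electronic energy between the separate, relaxed molecules of the two sides at B3LYP-D3(BJ)/def2-SVP in the gas phase that comes to -72.1 kcal/mol. Turning to the single points, the saddle point has a barrier in electronic energy above the separated molecules at M06-2X/6-311+G(d,p)//B3LYP-D3(BJ)/def2-SVP in the gas phase that comes to 7.3 kcal/mol. For the whole step, the counterpart is a reaction energy in electronic energy between the separate, relaxed molecules of the two sides at M06-2X/6-311+G(d,p)//B3LYP-D3(BJ)/def2-SVP in the gas phase that comes to -70.3 kcal/mol. Set against B3LYP-D3(BJ)/def2-SVP, M06-2X/6-311+G(d,p)//B3LYP-D3(BJ)/def2-SVP raises the barrier, counted from the separated molecules, by 5.2 kcal/mol, both in electronic energy in the gas phase. The remaining single point brings a barrier in electronic energy above the separated molecules at ωB97X-D/6-311+G(d,p)//B3LYP-D3(BJ)/def2-SVP in the gas phase that comes to 11.0 kcal/mol. Beside it stands a reaction energy in electronic energy between the separate, relaxed molecules of the two sides at ωB97X-D/6-311+G(d,p)//B3LYP-D3(BJ)/def2-SVP in the gas phase that comes to -66.2 kcal/mol. Set against B3LYP-D3(BJ)/def2-SVP, ωB97X-D/6-311+G(d,p)//B3LYP-D3(BJ)/def2-SVP raises the barrier, counted from the separated molecules, by 8.9 kcal/mol, both in electronic energy in the gas phase. Outside that comparison, ωB97M-V/def2-TZVP, which benchmarks usually find more accurate, gives this step a barrier of 13.8 kcal/mol and a reaction energy of -58.5 kcal/mol on the same geometries.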